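Note to self on one step. The forecaster could see the drawn structures, the bonds that change, the level and the medium; it could see no number of the calculation, neither an energy nor a length.

The step as drawn: `C[CH:9]=[N+:4]=[N-:1].C[C:2]#[C:3]CO>>C[C@@H:9]1[N:4]=[N:1][C:3](CO)=[C:2]1C`. The step drawn here, read from left to right, is a 1,3-dipolar cycloaddition of a diazo compound to an alkyne. Partner A is `C[CH:9]=[N+:4]=[N-:1]`, which bears N1, N4 and C9, and partner B is `C[C:2]#[C:3]CO`, which bears C2 and C3.

Reading the drawing first. In partner A, C9 bears a methyl group and one hydrogen and is double-bonded to N4, which has the formal plus charge, while the terminal N1 has the formal minus charge. In partner B, C2 bears a methyl group, C3 bears a hydroxymethyl group, and the two carbons are triply bonded. Two bonds form, C9-C2 and N1-C3, so a five-membered ring closes. C9-N4 drops to a single bond, and C2-C3 is drawn as a double bond in the product.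

Now the forecast. The forecaster reasoned that the terminal carbon C9 would carry most of the frontier electron density. It expected the attack of C9 on C2 to be the main interaction, and it expected N1-C3 to trail. It guessed that C9-C2 would be the shorter forming bond at the transition state, with N1-C3 the longer. The forecaster judged the alkyne unactivated, with only a methyl and a hydroxymethyl group as substituents. The forecaster thought that nothing there would polarise the triple bond strongly, so it expected a barrier typical of such a pairing, counted from the complex of the two partners. The forecaster reasoned that two pi bonds would become two sigma bonds and that a conjugated ring would form. It expected a strongly exothermic step, so the transition state should come early on the path. The forecaster pictured long forming bonds there, and it expected a geometry close to the separated partners.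

Now the calculation, item by item. The path runs in one stage, and the saddle point on that path has a single imaginary frequency of 448i cm-1. At the saddle point the reacting atoms C9, N4, N1, C3 and C2 form a ring of five atoms. C9-C2 makes up 64% of the stretching of the two forming bonds in the imaginary mode, while N1-C3 makes up 36% of the stretching of the two forming bonds in the imaginary mode.

The new carbon-carbon bond next: the ring closes with C9-C2 at 1.50 Å at the product end of the path, and the optimised saddle point has C9-C2 at 2.25 Å at the transition state. The forecast of 2.22 Å for C9-C2 is 0.03 Å shorter than the calculated value and counts as a hit. The nitrogen side has N1-C3 at 1.43 Å at the product end of the path and N1-C3 at 2.38 Å at the transition state. The forecast of 2.42 Å for N1-C3 is 0.04 Å longer than the calculated value and counts as a hit.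

Now the bonding. The bond orders are of Wiberg's kind, in the IAO basis and the charges are IAO charges, at B3LYP-D3(BJ)/def2-SVP. The two forming bonds show a bond order of 0.30 for C9-C2 at the transition state and a bond order of 0.24 for N1-C3. Inside the partners the saddle point has a bond order of 1.31 for C9-N4, a bond order of 2.50 for C2-C3 and a bond order of 2.26 for N4-N1. C9-C2 stands at 30% of its change in bond order, and N1-C3 stands at 22% of its change in bond order. On average the two forming bonds stand at 26% of their change in bond order, which goes with a synchronicity of 0.84 at the transition state. The blind forecast that the transition state would be early holds: the transition state is early.

A quick look at charge between the two molecules: partner A has given up 0.10 e of charge at the transition state, and partner B has taken up 0.10 e of charge at the transition state. The carbon end of partner A has -0.21 e on C9 at the reactant end of the path and -0.12 e on C9 at the transition state.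

Energies come last. What follows is electronic energy at ωB97M-V/def2-TZVP on geometries from B3LYP-D3(BJ)/def2-SVP in the gas phase, with each barrier counted from the complex of the two partners, wherever nothing else is named. The whole step comes with a reaction energy of -54.7 kcal/mol between the minima at the two ends of the path, in electronic energy at ωB97M-V/def2-TZVP//B3LYP-D3(BJ)/def2-SVP in the gas phase. Next, what reaching the saddle point costs each partner, and what the contact between them pays back. The 16.7 kcal/mol of electronic energy to distort partner A, the 11.6 kcal/mol of electronic energy to distort partner B and the electronic interaction energy of -17.0 kcal/mol between them add up to the barrier of 11.3 kcal/mol in electronic energy above the separated molecules at B3LYP-D3(BJ)/def2-SVP in the gas phase. The climb itself ends on a barrier that comes to 20.3 kcal/mol above the complex of the two partners, in electronic energy at ωB97M-V/def2-TZVP//B3LYP-D3(BJ)/def2-SVP in the gas phase. The blind forecast of 16.0 kcal/mol for the barrier in electronic energy above the complex of the two partners at ωB97M-V/def2-TZVP//B3LYP-D3(BJ)/def2-SVP in the gas phase lies 4.3 kcal/mol under the calculated value.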